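`C[B:7](C)[C@@H:5]1[CH:8]=[CH:3][C:1](c2ccco2)=[CH:2]1`

The dimethylboryl group sits on C5, the saturated ring carbon, whose ring neighbours are C8 and C2. A furyl group sits on C1, which is bonded to C2 and C3. In the reactant, C8-C3 and C1-C2 are drawn double. The step as drawn is `C[B:7](C)[C@@H:5]1[CH:8]=[CH:3][C:1](c2ccco2)=[CH:2]1>>C[B:7](C)[C@H:8]1[CH:5]=[CH:2][C:1](c2ccco2)=[CH:3]1`. B7-C5 breaks and B7-C8 forms. C5-C2 rises to a double bond and C3-C1 rises to a double bond, while C8-C3 drops to a single bond and C1-C2 drops to a single bond.

The step drawn here, read from left to right, is a [1,5]-sigmatropic shift of a boryl group around a cyclopentadiene ring. The two sides of this step are mirror images of one molecule, which a drawing without stereo marks does not show: the step is degenerate.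

The forecaster reasoned that the empty p orbital on boron would let the group bridge C5 and C8. It reasoned that the migrating group would then need no full anion or radical on the ring. The forecaster expected this shift to be much easier than the corresponding hydrogen shift. The forecaster judged that the furyl group would hardly affect the barrier. It argued that the substitution pattern of the diene would be the same before and after. From the structures one would therefore expect a low barrier and a thermoneutral reaction.

For the numbers, what follows is electronic energy at ωB97M-V/def2-TZVP on geometries from B3LYP-D3(BJ)/def2-SVP in the gas phase wherever nothing else is named, with each barrier counted from the reactant at its lowest located minimum. The calculation places the saddle point at a barrier of 4.7 kcal/mol in electronic energy above the reactant at its lowest located minimum at ωB97M-V/def2-TZVP//B3LYP-D3(BJ)/def2-SVP in the gas phase. The blind forecast of 11.0 kcal/mol for the barrier in electronic energy above the reactant at its lowest located minimum at ωB97M-V/def2-TZVP//B3LYP-D3(BJ)/def2-SVP in the gas phase came out 6.3 kcal/mol too high.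

The same saddle point can be quoted in other kinds of energy. With the vibrations brought in, the first entry is a barrier of 4.6 kcal/mol in electronic energy with zero-point energy above the reactant at its lowest located minimum at ωB97M-V/def2-TZVP//B3LYP-D3(BJ)/def2-SVP in the gas phase. Thermal corrections then give a barrier of 4.0 kcal/mol in enthalpy above the reactant at its lowest located minimum at ωB97M-V/def2-TZVP//B3LYP-D3(BJ)/def2-SVP in the gas phase. The entropy term brings a barrier of 5.9 kcal/mol in free energy (harmonic, 1 atm) above the reactant at its lowest located minimum at ωB97M-V/def2-TZVP//B3LYP-D3(BJ)/def2-SVP in the gas phase. Moving to the other standard state yields a barrier of 5.9 kcal/mol in free energy (harmonic, 1 M) above the reactant at its lowest located minimum at ωB97M-V/def2-TZVP//B3LYP-D3(BJ)/def2-SVP in the gas phase.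

The treatment of low modes after Grimme gives each vibration an entropy between that of a harmonic oscillator and that of a free rotor, closer to the rotor the softer the vibration, while zero-point energy and enthalpy stay harmonic. This treatment gives a barrier of 5.4 kcal/mol in free energy (low modes after Grimme, 1 atm) above the reactant at its lowest located minimum at ωB97M-V/def2-TZVP//B3LYP-D3(BJ)/def2-SVP in the gas phase. Its counterpart at the other standard state is a barrier of 5.4 kcal/mol in free energy (low modes after Grimme, 1 M) above the reactant at its lowest located minimum at ωB97M-V/def2-TZVP//B3LYP-D3(BJ)/def2-SVP in the gas phase.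

The structures can also stay fixed while the method changes. Keeping the structures of the saddle point and of the minima on both sides as B3LYP-D3(BJ)/def2-SVP gave them, the barrier in electronic energy above the reactant at its lowest located minimum in the gas phase is 5.3 kcal/mol at B3LYP-D3(BJ)/def2-SVP, 5.7 kcal/mol at B3LYP-D3(BJ)/6-31G(d), 3.2 kcal/mol at M06-2X/6-31G(d), 3.6 kcal/mol at PBE0-D3(BJ)/def2-TZVP and 4.7 kcal/mol at ωB97M-V/def2-TZVP. Three comparisons belong beside this series. First, set against B3LYP-D3(BJ)/def2-SVP, B3LYP-D3(BJ)/6-31G(d)//B3LYP-D3(BJ)/def2-SVP moves the barrier, counted from the reactant at its lowest located minimum, by 0.4 kcal/mol, which counts as about the same, both in electronic energy in the gas phase. Next, set against B3LYP-D3(BJ)/def2-SVP, M06-2X/6-31G(d)//B3LYP-D3(BJ)/def2-SVP lowers the barrier, counted from the reactant at its lowest located minimum, by 2.1 kcal/mol, both in electronic energy in the gas phase. Finally, set against B3LYP-D3(BJ)/def2-SVP, PBE0-D3(BJ)/def2-TZVP//B3LYP-D3(BJ)/def2-SVP lowers the barrier, counted from the reactant at its lowest located minimum, by 1.7 kcal/mol, both in electronic energy in the gas phase.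

The step leads to the mirror-image molecule. The path closes with a reaction energy in electronic energy between the minima at the two ends of the path at ωB97M-V/def2-TZVP//B3LYP-D3(BJ)/def2-SVP in the gas phase that comes to -0.6 kcal/mol. Beside it stands a reaction energy in electronic energy between the minima at the two ends of the path at B3LYP-D3(BJ)/def2-SVP in the gas phase that comes to -0.5 kcal/mol. The relaxed molecules give a reaction energy in electronic energy between the separate, relaxed molecules of the two sides at ωB97M-V/def2-TZVP//B3LYP-D3(BJ)/def2-SVP in the gas phase that comes to 0.0 kcal/mol. The blind forecast of 0.0 kcal/mol for the reaction energy in electronic energy between the separate, relaxed molecules of the two sides at ωB97M-V/def2-TZVP//B3LYP-D3(BJ)/def2-SVP in the gas phase came out exactly right, which counts as a hit.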